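I start with the drawing. The dipole is `[CH2:5]=[N+:3]=[N-:6]` and the alkyne is `C[Si](C)(C)[C:1]#[CH:8]`. The trimethylsilyl group sits on C1, and C8 carries a hydrogen. The reaction as drawn is `[CH2:5]=[N+:3]=[N-:6].C[Si](C)(C)[C:1]#[CH:8]>>C[Si](C)(C)[C:1]1=[CH:8][N:6]=[N:3][CH2:5]1`. I read two new bonds off it: C5-C1 forms and N6-C8 forms. C5-N3 drops to a single bond, and C1-C8 drops from a triple to a double bond. The ring that closes in the product has five atoms. The second member has the isopropyl group in that same place, on the alkyne `C#CC(C)C`. Everything else stays. I commit to this: the one change stands directly on an atom that gains a bond.

Now the expectation from the structures alone. The forecaster reasoned that the barrier should depend mainly on how well C1 accepts electron density from C5. It thought the carbon end of the dipole was the nucleophilic end. The forecaster expected the isopropyl group to donate electron density into the triple bond, and it judged that attack at C1 would be mismatched. It reasoned that silicon would stabilise partial negative charge on C1. It argued that the silyl alkyne would accept electron density better. The forecaster expected the trimethylsilyl member to have the lower barrier, and it guessed a size for the gap.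

Unless something else is named, barriers are counted from the separated molecules and given in electronic energy, in the gas phase, at ωB97M-V/def2-TZVP//B3LYP-D3(BJ)/def2-SVP. The blind forecast that the trimethylsilyl member would have the lower barrier holds: the barrier in electronic energy above the separated molecules at ωB97M-V/def2-TZVP//B3LYP-D3(BJ)/def2-SVP in the gas phase for the trimethylsilyl member, 16.5 kcal/mol, is lower than that for the isopropyl member, 18.3 kcal/mol. As for the size of the gap, the blind forecast of 2.5 kcal/mol for the gap by which the trimethylsilyl member would lie below the other, both barriers taken in electronic energy above the separated molecules at ωB97M-V/def2-TZVP//B3LYP-D3(BJ)/def2-SVP in the gas phase, came out 0.7 kcal/mol too large, which counts as a hit. In the calculation, the barrier in electronic energy above the separated molecules at ωB97M-V/def2-TZVP//B3LYP-D3(BJ)/def2-SVP in the gas phase of the trimethylsilyl member lies 1.8 kcal/mol below that of the isopropyl member.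

Now I go to the transition states. The group stands on C1. The next bond to ask about is C5-C1. Here I see a C5-C1 distance of 2.27 Å at the transition state of the trimethylsilyl member, and beside it a C5-C1 distance of 2.24 Å at the transition state of the isopropyl member.

I need one definition before I judge progress. By bond order is meant the Wiberg bond order in the IAO basis, at B3LYP-D3(BJ)/def2-SVP. The transition state is early in both members. Placing the two side by side, the two members are about the same in the mean share of their change in bond order that the two forming bonds have made and the synchronicity, all at the transition state. Taking one member's two new bonds against each other, C5-C1 and N6-C8 are about equally far along at the transition state of the trimethylsilyl member.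

I look at where the step ends. The reaction energy in electronic energy between the separate, relaxed molecules of the two sides at ωB97M-V/def2-TZVP//B3LYP-D3(BJ)/def2-SVP in the gas phase for the trimethylsilyl member, -50.9 kcal/mol, is higher than that for the isopropyl member, -56.0 kcal/mol.

That leaves the other new bond, the one on C8. N6-C8 at the transition state of the isopropyl member, 2.33 Å, is longer than that bond at the transition state of the trimethylsilyl member, 2.26 Å.

Does the N6-C8 distance go along with the barrier here?

In this pair the lower barrier in electronic energy above the separated molecules at ωB97M-V/def2-TZVP//B3LYP-D3(BJ)/def2-SVP in the gas phase goes with the shorter N6-C8 distance at the transition state.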